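`CC[C@@H]1[C@@H](C)[C@:4]2(C)[N:2]=[CH:1][C@H:6]1[N:8]=[N:3]2>>CC[C@@H]1[C@@H](C)[C:4](C)=[N:2][CH:1]=[CH:6]1.[N:8]#[N:3]`

`C[C@H]1[C@H](C=O)[C@@H:6]2[CH:1]=[N:2][C@@:4]1(C)[N:3]=[N:8]2>>C[C@H]1[C@H](C=O)[CH:6]=[CH:1][N:2]=[C:4]1C.[N:8]#[N:3]`

One class holds both reactions shown: taken from left to right as drawn, either one is a retro-Diels-Alder loss of dinitrogen from the bridged adduct of an azine and an alkene or allene.

The reacting core is the same in the ethyl member and the formyl member. On the left-hand side, each has one molecule: a six-membered ring bridged across by two nitrogens. The bridge is N3 and N8, with N3 joined to C4 and N8 joined to C6, and N2 and C1 complete one path through the ring between C4 and C6. On the right-hand side, each has two molecules: an unbridged six-membered ring and dinitrogen, made up of N3 and N8. The bonds C4-N3 and N8-C6 are gone on the right-hand side. C4-N2 rises to a double bond and C6-C1 rises to a double bond, and C1-N2 drops to a single bond. N3-N8 is double on the left-hand side and triple on the right-hand side.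

One group is changed: the ethyl member carries an ethyl group where the formyl member carries a formyl group. On both sides of each reaction, that group stands on a ring carbon bonded to C6. It is therefore next to an atom whose bonds change, attached to the neighbouring carbon of C6.

What is compared throughout is the electronic reaction energy in the gas phase; the four numbers rest on the structures optimised at B3LYP-D3(BJ)/def2-SVP; both reaction energies are defined alike: the difference between the separate, relaxed molecules of the two sides, with the left-hand side subtracted; lower means more negative or less positive, and a lower member is named only where the two differ by more than 1.0 kcal/mol.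

Taken at B3LYP-D3(BJ)/def2-SVP, the reaction energy is -31.4 kcal/mol in the ethyl member's case and -33.2 kcal/mol in the formyl member's, so that the formyl member lies 1.8 kcal/mol lower.

The ethyl member has a reaction energy of -34.1 kcal/mol at ωB97M-V/def2-TZVP, the formyl member one of -35.9 kcal/mol; the two differ by 1.8 kcal/mol, with the formyl member the lower.

The formyl member's reaction energy less the ethyl member's equals the energy of an exchange on paper, in which the formyl member's reaction runs forwards and the ethyl member's backwards.

As the level changes, the ethyl member's reaction energy shifts by -2.7 kcal/mol, the formyl member's by -2.7 kcal/mol; the difference is -1.8 kcal/mol both times: unchanged to the tenth.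

Within the class (416 counted pairs from 385 reactions), a reaction energy shifts by 3.1 kcal/mol in the median, a difference by 0.2 kcal/mol (sizes only); eight in ten differences change by 0.5 kcal/mol at most; a lower member is named at B3LYP-D3(BJ)/def2-SVP in 191 pairs; at ωB97M-V/def2-TZVP that member stays lower in 168, gives way in none, and the call is too close in 23; the pairs counted for the class include this pair.

On a further pair from this class, no correction is applied: the difference at B3LYP-D3(BJ)/def2-SVP is taken over at ωB97M-V/def2-TZVP, and eight times out of ten that misses by 0.5 kcal/mol or less; of the 191 ranked pairs the ranking survives in 168; for a single reaction energy the median shift is 3.1 kcal/mol: at least twice a difference's 0.2 kcal/mol; the counts compare one setting with the other and give no verdict on either level.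

The rule holds exactly here: the difference is the same to the tenth at both settings; the formyl member stays the lower member, at B3LYP-D3(BJ)/def2-SVP and at ωB97M-V/def2-TZVP.

How often such an estimate holds was counted on some computed cases of the class; for further cases it may hold less often.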